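What did the forecaster have to go on? Only the drawn structures, the list of bonds that change, and the question asked; no geometry, no energy, no bond order of the saddle point. The two molecules come first: partner A is `N#C[C:4]#[N+:7][O-:6]`, which bears C4, O6 and N7, and partner B is `[CH2:8]=[C:2](SC)C(=O)OC`, which bears C2 and C8. In partner A a cyano group is attached to C4, and C4, N7 and O6 stand in a row, with a formal positive charge on N7 and a formal negative charge on O6. In partner B the carbon C2 bears both a methylthio group and a methyl ester group, while C8 is a plain methylene end. The product `COC(=O)[C@:2]1(SC)[CH2:8][O:6][N:7]=[C:4]1C#N` contains a ring of five atoms as drawn. To get there, C4-C2 forms and O6-C8 forms. The triple bond C4-N7 drops to a double bond, and the double bond C2-C8 drops to a single bond.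

How would one reason from that alone? The forecaster pictured both new bonds being made in one pass. It reasoned that the cyano group should make the three-atom partner especially reactive. The forecaster thought that additions of this kind are generally easy. It reasoned further that joining C4 to the fully substituted C2 should add some cost, and that the ester group would lose its conjugation with the double bond. The forecaster concluded that the barrier would be of middling height. It expected long forming bonds and reactants not yet much changed in shape, so the saddle point should lie early. The forecaster expected C4-C2 to be the longer of the two new bonds, since C2 carries two groups and C8 none.

The geometry has to be known before anything else. How far apart are C4 and C2 at the saddle point? The optimised structure has C4-C2 at 2.30 Å at the transition state. For this distance, the forecast of 2.32 Å for C4-C2 came out 0.02 Å too long, which counts as a hit. And the other contact? There the same structure shows O6-C8 at 2.17 Å. The forecast of 2.18 Å for O6-C8 came out 0.01 Å too long, which counts as a hit. For scale one needs the finished bonds, and the path ends with C4-C2 at 1.52 Å at the product end of the path and O6-C8 at 1.44 Å.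

Distances alone do not tell how much bonding there is, and that calls for a definition: the charges are IAO charges and the bond orders are of Wiberg's kind, in the IAO basis, at B3LYP-D3(BJ)/def2-SVP. By that measure C4-C2 stands at 27% of its change in bond order at the transition state, and O6-C8 stands at 30% of its change in bond order. The ring of five reacting atoms also contains C4-N7 with a bond order of 1.98 and C2-C8 with a bond order of 1.53. Is one new bond running on its own? In the calculation, along the path O6-C8 and C4-C2 change together, and the path has a single stage. Where on the path does the saddle point then stand? The blind forecast that the transition state would be early holds: the saddle point is early.

Now the energy, which needs a convention before any value can be read: the level is ωB97M-V/def2-TZVP//B3LYP-D3(BJ)/def2-SVP in the gas phase and the energies are given in electronic energy, unless something else is named; a barrier is counted from the separated molecules. What does it cost to bend each molecule into its shape at the saddle point, and what comes back from their contact? The decomposition says that the 22.0 kcal/mol of electronic energy to distort partner A, the 5.2 kcal/mol of electronic energy to distort partner B and the electronic interaction energy of -17.5 kcal/mol between them add up to the barrier of 9.7 kcal/mol in electronic energy above the separated molecules at B3LYP-D3(BJ)/def2-SVP in the gas phase. Does a surrounding medium matter? In a continuum treatment, going from the gas phase to a conductor-like polarizable continuum model of acetonitrile at B3LYP-D3(BJ)/def2-SVP, in electronic energy, raises the barrier, counted from the separated molecules, by 1.4 kcal/mol. What lies at the end of the path? The ring closure comes with a reaction energy of -49.1 kcal/mol in electronic energy between the separate, relaxed molecules of the two sides at ωB97M-V/def2-TZVP//B3LYP-D3(BJ)/def2-SVP in the gas phase. How much does the height depend on the method chosen? On fixed geometries, with the saddle point and the minima on both sides kept as optimised at B3LYP-D3(BJ)/def2-SVP, the barrier in electronic energy above the separated molecules in the gas phase comes to 9.7 kcal/mol at B3LYP-D3(BJ)/def2-SVP, 7.7 kcal/mol at B3LYP-D3(BJ)/6-31G(d), 12.1 kcal/mol at B3LYP-D3(BJ)/def2-TZVP, 17.1 kcal/mol at M06-2X/def2-TZVP and 13.6 kcal/mol at ωB97M-V/def2-TZVP. On the height of the barrier, the blind forecast of 14.0 kcal/mol for the barrier in electronic energy above the separated molecules at ωB97M-V/def2-TZVP//B3LYP-D3(BJ)/def2-SVP in the gas phase came out 0.4 kcal/mol too high, which counts as a hit.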